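`O=[C:11]1[C@H:4]2[CH:1]=[C:2](Cl)[C@@H:9]([O:7]1)[CH:3]=[C:6]2c1cccs1>>O=[C:11]=[O:7].Cl[c:2]1[cH:1][cH:4][c:6](-c2cccs2)[cH:3][cH:9]1`

`O=[C:11]1[C@@H:4]2[CH:1]=[C:2](C(F)(F)F)[C@H:9]([O:7]1)[CH:3]=[C:6]2c1cccs1>>O=[C:11]=[O:7].FC(F)(F)[c:2]1[cH:1][cH:4][c:6](-c2cccs2)[cH:3][cH:9]1`

The two reactions drawn here belong to one class: read from left to right, each is a retro-Diels-Alder loss of carbon dioxide from the bicyclic adduct of a 2-pyrone and an alkyne.

Same in the chloro member and the trifluoromethyl member: the bicyclic core and the thiophene ring on C6. The core is a six-membered carbon ring spanned by a lactone bridge. C4 and C9 are the bridgeheads, each with one hydrogen. The lactone bridge runs from C4 through the carbonyl carbon C11 to the ring oxygen O7, and from there to C9. The two other bridges are the drawn double bonds: C1-C2 on one side, C6-C3 on the other.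

Two bonds break in each reaction, C4-C11 and C9-O7, and no new bond between separate atoms forms. O7-C11 rises to a double bond, and the lactone bridge leaves as carbon dioxide. The other product is a benzene ring made of the six core carbons. C4-C1, C4-C6, C2-C9 and C9-C3 are drawn single in the bicycle and are ring bonds of that benzene.

The one change is the group on C2: a chlorine in the chloro member, a trifluoromethyl group, attached through its carbon, in the trifluoromethyl member. C2 belongs to neither breaking bond. It sits next to C9, the bridgehead that loses O7, and two bonds from C4 by way of C1. In the benzene product, the group on C2 stands para to the thiophene ring on C6.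

The two barriers have the same kind of zero: the reactant at its lowest located minimum; both kinds of energy rest on the geometries computed at B3LYP-D3(BJ)/def2-SVP, and the harmonic frequencies are computed there too; which barrier is the lower is said only for gaps over 1.0 kcal/mol; the level and the medium stay the same throughout: B3LYP-D3(BJ)/def2-SVP, in the gas phase; 298.15 K and 1 atm, ideal gas, are the conditions of the free energies.

The chloro member's barrier stands at 15.2 kcal/mol and the trifluoromethyl member's at 14.2 kcal/mol in electronic energy; with 1.0 kcal/mol between the two, the barriers are too close to call.

In free energy the barrier is 13.3 kcal/mol for the chloro member and 12.2 kcal/mol for the trifluoromethyl member; the gap is 1.1 kcal/mol, and the lower barrier is the trifluoromethyl member's.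

With the change of the kind of energy the chloro member's barrier moves by -1.9 kcal/mol and the trifluoromethyl member's by -2.0 kcal/mol; the gap, the trifluoromethyl member's barrier less the chloro member's, goes from -1.0 kcal/mol to -1.1 kcal/mol: a move of 0.1 kcal/mol.

Across 329 counted pairs of 247 reactions in this class, by size, the median move is 1.9 kcal/mol for a barrier and 0.2 kcal/mol for a gap, and eight gaps of ten move by 0.4 kcal/mol or less; of the 129 pairs whose gap is called in electronic energy, the order in free energy is the same in 103, the reverse in none and too close to call in 26; this pair is one of those counted.

With a further pair of the class in view, the gap in electronic energy stands for the gap in free energy, give or take 0.4 kcal/mol in eight cases of ten; the barriers themselves move at least twice as far: 1.9 kcal/mol in the median against 0.2 kcal/mol; none of these numbers says how accurate the harmonic treatment is.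

Here the gap moves by 0.1 kcal/mol, which is within the allowance of 0.4 kcal/mol; the order of the two is too close to call in electronic energy and called in free energy, with the trifluoromethyl member the lower.

How often such an estimate holds was counted on some computed cases of the class; for further cases it may hold less often.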